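`CCC[C:4]1=[C:2](C(C)(C)C)[O:10][C:7](=[O:1])[C:6]1=[O:9]`

Nothing new has to be made between atoms that were apart, and two bonds have to break, O10-C7 and C7-C6: `CCC[C:4]1=[C:2](C(C)(C)C)[O:10][C:7](=[O:1])[C:6]1=[O:9]>>CCC[C:4]([C:2](C(C)(C)C)=[O:10])=[C:6]=[O:9].[C-:7]#[O+:1]`. As drawn, from left to right, this step is a loss of carbon monoxide from a furan-2,3-dione to an alpha-oxoketene. The reactant is a five-membered ring of C4, C2, O10, C7 and C6, with a double bond between C4 and C2. C4 carries a propyl group and C2 a tert-butyl group. O10 is the ring oxygen, joined to C2 and to C7. C7 bears O1 as a carbonyl oxygen, and C6 bears O9 the same way, giving two carbonyl carbons bonded directly to each other. With O10-C7 and C7-C6 broken, C7 and O1 leave as carbon monoxide, drawn with a triple bond, a formal negative charge on C7 and a formal positive charge on O1. The ring opens into a chain. O10-C2 rises to a double bond, and C2 is now a ketone carbon bearing the tert-butyl group. C4-C2 drops to a single bond. C6-C4 rises to a double bond, and C6 becomes the ketene carbon between C4 and O9. As its zero a barrier has the reactant at its lowest located minimum; the level is B3LYP-D3(BJ)/def2-SVP throughout, and the kind of energy is electronic; the geometries are those optimised in the gas phase, and a solvent model enters by single-point energies on them. For this step a barrier of 38.8 kcal/mol in a conductor-like polarizable continuum model of acetonitrile stands beside one of 40.0 kcal/mol in the SMD (solvation model based on density) continuum model of acetonitrile, and the shift is +1.2 kcal/mol. Looking at all 368 counted steps of this class, eight of ten shifts lie from +0.9 kcal/mol to +1.5 kcal/mol, around a median of +1.2 kcal/mol; this step belongs to those counted and lies within that span. When a further step of the class is taken up, the estimate of the barrier in the SMD model of acetonitrile is the value in the conductor-like model of acetonitrile plus 1.2 kcal/mol; that estimate has a margin of 0.3 kcal/mol, the span's greatest distance from the median; the margin tells how well the one model's barrier can stand in for the other's, nothing on either model's accuracy. Put to this step, the rule gives 38.8 kcal/mol plus 1.2 kcal/mol, or 40.0 kcal/mol: to the tenth the barrier computed in the SMD model of acetonitrile; with nothing added the gap would be 1.2 kcal/mol.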